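`CO[B:9](OC)[CH2:1][CH:4]=[CH2:2].FC(F)[CH:8]=[O:6]`

When this allyl boron compound meets this aldehyde, which bonds change, and how high is the climb?

The drawings already tell us a good deal, so let us begin there. Boron, B9, carries three groups: two methoxy groups, each joined through its oxygen, and the carbon C1. C1 is a methylene carbon joined to C4, which bears one hydrogen. C4 is joined by a drawn double bond to C2, a methylene end. On the other partner, C8 carries one hydrogen and a difluoromethyl group, and it is doubly bonded to O6.

Here is the step as drawn: `CO[B:9](OC)[CH2:1][CH:4]=[CH2:2].FC(F)[CH:8]=[O:6]>>CO[B:9](OC)[O:6][C@@H:8](C(F)F)[CH2:2][CH:4]=[CH2:1]`

As drawn, from left to right, this step is an allylboration of an aldehyde.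

Now compare the two sides atom by atom. C2-C8 forms, a new bond between the far end of the chain and the aldehyde carbon. B9-O6 forms as well. C1-B9 breaks. Along the chain, C2-C4 drops to a single bond and C4-C1 rises to a double bond. O6-C8 drops to a single bond. Notice what that does to the chain: the carbon that bonds to C8 is C2, the carbon that leaves boron is C1, and the methylene end of the product is C1. The two methoxy groups stay on boron. At the transition state the reacting atoms form a ring of six atoms, a chair: B9, C1, C4, C2, C8 and O6.

What would one expect from the structures alone? The forecaster reasoned that boron was electron-poor and that the carbonyl oxygen was a lone-pair donor. It concluded that O6 would coordinate to B9 as the first event. The C1-B9 bond was expected to give way last, once the new carbon-carbon bond delivered electron density into the allyl fragment, though the forecaster had this flow backwards: the allyl fragment is the nucleophile, and forming that bond draws density out of it. The forecaster pictured one saddle with staggered bonding events, so that the course would read as two stages. It argued that the difluoromethyl group would make the aldehyde more electrophilic and lower the barrier, while the methoxy groups would make boron a weaker acceptor and raise it. It expected a long carbon-carbon bond at the saddle, an established boron-oxygen contact and a slightly stretched boron-carbon bond. The forecaster concluded that the transition state would be early.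

Let us walk the path from the reactant end. For the walk along the path, barriers are counted from the complex of the two partners; unless something else is named they are given in electronic energy, in the gas phase, at B3LYP-D3(BJ)/def2-SVP. Likewise, by bond order is meant the Wiberg bond order in the IAO basis. Keep your eye on three bonds: C2-C8, B9-O6 and C1-B9. What do they look like near the reactant end?

At 2% of the stretch of the path in which the bonds change the electronic energy at B3LYP-D3(BJ)/def2-SVP in the gas phase is 2.8 kcal/mol above the complex of the two partners, with C2-C8 at 2.82 Å (bond order 0.05), B9-O6 at 2.23 Å (0.14), C1-B9 at 1.61 Å (0.91).

Now go to the top of the climb and look at those same three bonds. Where on the path does that top lie?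

The transition state lies at 39% of the stretch of the path in which the bonds change. At 39% of the stretch of the path in which the bonds change the electronic energy at B3LYP-D3(BJ)/def2-SVP in the gas phase is 7.6 kcal/mol above the complex of the two partners, with C2-C8 at 2.41 Å (bond order 0.22), B9-O6 at 1.72 Å (0.50), C1-B9 at 1.68 Å (0.77).

The point at 39% of that stretch is not the path's end: its energy stands 52.3 kcal/mol above the minimum at the product end of the path. The step carries a -44.7 kcal/mol reaction energy in electronic energy between the minima at the two ends of the path at B3LYP-D3(BJ)/def2-SVP in the gas phase.

How high, then, is the climb? The calculation gives a barrier in electronic energy above the complex of the two partners at B3LYP-D3(BJ)/def2-SVP in the gas phase that comes to 7.6 kcal/mol. Beside it stands a barrier in electronic energy above the complex of the two partners at ωB97M-V/def2-TZVP//B3LYP-D3(BJ)/def2-SVP in the gas phase that comes to 10.4 kcal/mol. As to the height, the blind forecast of 14.0 kcal/mol for the barrier in electronic energy above the complex of the two partners at B3LYP-D3(BJ)/def2-SVP in the gas phase was 6.4 kcal/mol too high.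

Now take the bonds one at a time. Do they change together or one after the other? A good measure is the place on the path where each bond reaches its midpoint.

B9-O6 is half changed at 43% of the stretch of the path in which the bonds change. C2-C8 is half changed at 56% of that stretch. C1-B9 is half changed at 62% of that stretch. At the transition state, C1-B9 is less advanced than B9-O6. The blind forecast that B9-O6 would change before C1-B9 along the path holds: along the path B9-O6 changes before C1-B9. On the shape of the path, the forecast that the path would run in two stages does not hold: along the path the bonds change in one stage. For the position of the saddle, the forecast that the transition state would be early holds: judged by how far the bond changes have come, the transition state is early.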